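Question: in the step `Clc1ccc([C:2](=[CH2:1])[N-:9][N+:6]#[C:4]c2ccccc2)cc1>>Clc1ccc([C:2]2=[N:9][N:6]=[C:4](c3ccccc3)[CH2:1]2)cc1`, which bonds change between which atoms, what do those atoms bear in the product, and what barrier does the step have?

C2 carries a para-chlorophenyl ring, a single bond to N9 and a double bond to C1. C1 is a terminal methylene carbon, with two hydrogens and no other substituent. C4 carries an unsubstituted phenyl ring and a triple bond to N6. Between these carbons stand the two nitrogens: N9 is drawn with a formal negative charge, N6 with a formal positive charge, and the molecule as a whole is neutral. Read along the chain, the atoms run C1, C2, N9, N6, C4, an open row of five atoms with the methylene carbon at one end and the phenyl-bearing carbon at the other.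

The step drawn here, read from left to right, is a 1,5-electrocyclisation of an N-vinyl nitrile imine.

The two ends of that row join: C4-C1 forms, and it is the one new bond in the step. Nothing breaks outright, and the other three changes are changes of order. C2-C1 drops to a single bond. N9-C2 rises to a double bond. C4-N6 drops to a double bond. N9 and N6 are joined by a single bond in both drawings, and neither bears a formal charge in the product. No atom enters or leaves, so reactant and product are isomers.

The product is a neutral five-membered ring holding two adjacent nitrogens and one methylene group. In it, C1 keeps its two hydrogens and stands between C2 and C4, while C2 and C4 each bear their aryl ring and a double bond to nitrogen.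

Counted from the reactant at its lowest located minimum; in this class one molecule passes through the saddle point; all at B3LYP-D3(BJ)/def2-SVP, geometries and harmonic frequencies too, as an ideal gas at 298.15 K and 1 atm.

A Gibbs free energy of activation adds to the electronic barrier the changes in zero-point energy, thermal enthalpy and, times minus the temperature, entropy.

The barrier goes from 16.0 kcal/mol in electronic energy to 17.1 kcal/mol in free energy: by +1.1 kcal/mol.

One molecule keeps its translation and nearly all its rotation: the entropy term alone comes to +2.4 kcal/mol.

Four in five of 99 counted reactions of the class show a correction from -0.1 kcal/mol to +1.2 kcal/mol, median +0.7 kcal/mol; here it lies inside that range.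

Adding 0.7 kcal/mol to the electronic barrier of each of these reactions gave the one in free energy to within 0.8 kcal/mol in at least four cases in five: the margin to keep.

Here: 16.0 kcal/mol plus 0.7 kcal/mol makes 16.7 kcal/mol, against 17.1 kcal/mol computed: 0.4 kcal/mol apart, inside the margin.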